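Here is the step, `O=[C:6]=[CH:5]Br.C1CO[CH:8]=[CH:3]C1>>O=[C:6]1[C@@H:5](Br)[C@@H:3]2CCCO[C@H:8]12`: C5-C3 and C6-C8 have to be made, but what has to be broken, and what is each molecule?

As drawn, from left to right, this step is a [2+2] cycloaddition of a ketene with an alkene to a cyclobutanone.

C5-C6 drops to a single bond, and C8-C3 drops to a single bond. On the left stands the ketene `O=[C:6]=[CH:5]Br`, a chain of oxygen, C6 and C5 joined by two double bonds. C5 carries the bromine and one hydrogen. The second reactant, `[CH:3]1=[CH:8]OCCC1`, is a six-membered ring of five carbons and one oxygen, with its one double bond between C8 and C3. C8 is bonded to the ring oxygen and one hydrogen, and C3 to a ring methylene and one hydrogen. On the right stands `O=[C:6]1[C@@H:5](Br)[C@@H:3]2CCCO[C@H:8]12`, a cyclobutanone with C6 as its carbonyl carbon. Its four-membered ring runs C6, C5, C3, C8 and shares the edge C8-C3 with the six-membered ring. The drawing fixes the configuration at C5, C3 and C8.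

A reaction energy is the difference between the separate, relaxed molecules of the two sides; the comparison is of electronic energies in the gas phase; the geometries come from B3LYP-D3(BJ)/def2-SVP and stay the same at both levels. At B3LYP/def2-SVP this step's reaction energy is -19.4 kcal/mol; at B3LYP-D3(BJ)/def2-SVP it is -26.5 kcal/mol; that is a shift of -7.1 kcal/mol. Over 85 counted steps of this class, the shift has a median of -6.2 kcal/mol, eight of ten from -7.5 kcal/mol to -5.0 kcal/mol; this step, one of those counted, lies inside that span. For a further step of this class, take 6.2 kcal/mol off its reaction energy at B3LYP/def2-SVP to estimate the one at B3LYP-D3(BJ)/def2-SVP, with a margin of 1.3 kcal/mol (how far the span above reaches from its median); the margin tells how well the one level can stand in for the other in this class, not how accurate either is. Worked on this step, -19.4 kcal/mol less 6.2 kcal/mol makes -25.6 kcal/mol, where B3LYP-D3(BJ)/def2-SVP gives -26.5 kcal/mol; the difference, 0.9 kcal/mol, is inside the margin.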